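`C[N:1](O)[C:6](O)(O)[CH:7](N)[OH:2]`

Four bonds have to be made and broken, C7-N1, C6-O2, C7-O2 and C6-N1, and you read them off this reaction: `C[N:1](O)[C:6](O)(O)[CH:7](N)[OH:2]>>C[N:1](O)[CH:7](N)[C:6](O)(O)[OH:2]`. In this step, as in every member of its class, a carbon-nitrogen bond forms, a carbon-oxygen bond forms, a carbon-nitrogen bond breaks and a carbon-oxygen bond breaks; the members are steps that start from one molecule, all from two public data sets and recomputed here. Of a structure only the changing bonds, and which of them have an atom in common, decide on membership; 9 non-hydrogen atoms is the largest member's size.

What is the reactant? It is one neutral open-chain molecule, and its heart is a pair of carbons, C6 and C7, joined to each other. What does C6 carry? It bears N1 and two hydroxyl groups. N1 in turn bears a methyl group and a hydroxyl group of its own, which gives you a nitrogen with three single bonds. And C7? It bears one hydrogen, an amino group and the hydroxyl oxygen O2, whose own hydrogen completes that group. Now look at what has to change. On the nitrogen side, C6-N1 breaks and C7-N1 forms. On the oxygen side, C7-O2 breaks and C6-O2 forms. Which atoms are involved? N1, C6, C7 and O2 are the reacting atoms, and at the saddle point they form a ring of four atoms. What is new in the product? N1 now stands on C7, next to the amino group and the hydrogen, and O2 stands on C6, which now bears three hydroxyl groups.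

Both barriers count from the minimum at the reactant end of the path, at B3LYP-D3(BJ)/def2-SVP in the gas phase, with geometries and harmonic frequencies of that level; in this class one molecule passes through the saddle point. No vibration is ever at rest; what all of them keep at absolute zero is the zero-point energy, and its change enters the barrier. The electronic barrier of this step, 82.6 kcal/mol, becomes 76.9 kcal/mol with zero-point energy: the correction amounts to -5.7 kcal/mol. 104 steps counted for the class: a median correction of -4.0 kcal/mol, four in five between -4.6 kcal/mol and -2.8 kcal/mol; this step's correction lies under that range. To estimate a further step of this class, take 4.0 kcal/mol off its electronic barrier and expect to be within 1.2 kcal/mol, as for at least four in five counted steps. Here: 78.6 kcal/mol with the median correction, 76.9 kcal/mol by the calculation: 1.7 kcal/mol apart, outside the margin.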